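On seeing `c1ccc([CH:6]=[N+:9]=[N-:2])cc1.c1coc([C:4]#[CH:3])c1>>c1ccc([C@H:6]2[N:9]=[N:2][C:4](c3ccco3)=[CH:3]2)cc1`, a forecaster's first thought would be of a diazo group meeting a carbon-carbon triple bond.

As drawn, from left to right, this step is a 1,3-dipolar cycloaddition of a diazo compound to an alkyne.

Partner A is `[N-:2]=[N+:9]=[CH:6]c1ccccc1`, which bears N2, C6 and N9, and partner B is `[CH:3]#[C:4]c1ccco1`, which bears C3 and C4. What can be read off the drawing comes at no cost. N2 is the terminal nitrogen and N9 the central one, bonded to C6, which carries the phenyl ring. C4 carries the furan ring, and C3 is the terminal alkyne carbon with its hydrogen. C6-C3 forms and N2-C4 forms, and a ring of five atoms closes. C6-N9 drops to a single bond, while C3-C4 ends as a double bond inside the ring and N2-N9 ends as a double bond too.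

The drawing names the atoms, but it holds no distance and no energy, so the forecaster had to reason from the groups. The forecaster reasoned that the phenyl ring would raise the highest occupied orbital of the dipole and make C6 a good nucleophile. It argued that the furan ring would polarize the triple bond and leave C3 as the more electrophilic and more open end. The forecaster concluded that C6-C3 should be shorter than N2-C4 at the saddle point, with N2 the less nucleophilic end and C4 the carbon bearing the furan ring. The forecaster judged the two partners well matched, and it expected an easy step for that reason. It concluded that the saddle point should come early, with both new bonds still long and the partners only mildly distorted.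

A sceptic would want each of these claims tested separately. Does the ring close in a single passage, or through an intermediate? The path runs in one stage, and the saddle point has a single imaginary frequency of 444i cm-1.

How long are the new bonds at that point? The optimised structure has C6-C3 at 2.21 Å at the transition state. The forecast of 2.25 Å for C6-C3 is 0.04 Å longer than the calculated value and counts as a hit. Across the ring, the same structure has N2-C4 at 2.36 Å. The forecast of 2.60 Å for N2-C4 is 0.24 Å longer than the calculated value.

What does the motion across the saddle point do with this pair? C6-C3 makes up 64% of the stretching of the two forming bonds in the imaginary mode, and N2-C4 makes up 36% of the stretching of the two forming bonds in the imaginary mode.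

A distance means little with nothing to hold it against, so where do the two bonds end up? The closed ring has C6-C3 at 1.50 Å at the product end of the path and N2-C4 at 1.44 Å.

Distances still leave open how much bonding is present. The bond orders are of Wiberg's kind, in the IAO basis and the charges are IAO charges, at B3LYP-D3(BJ)/def2-SVP. The forming pair carries a bond order of 0.31 for C6-C3 at the transition state and a bond order of 0.23 for N2-C4. Among the bonds already present, the calculation shows a bond order of 1.27 for C6-N9, a bond order of 2.46 for C3-C4 and a bond order of 2.30 for N2-N9.

How much of the road to the product does that represent? C6-C3 has covered 30% of the way to its product bond order at the transition state, and N2-C4 has covered 22% of the way to its product bond order. The two forming bonds have made 26% of their change in bond order on average. Where, then, does this point stand on the path? The blind forecast that the transition state would be early holds: the saddle point is early.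

What has to be paid to reach this geometry? Unless something else is named, an energy here is an electronic energy at PBE0-D3(BJ)/def2-TZVP on geometries from B3LYP-D3(BJ)/def2-SVP in the gas phase and a barrier is counted from the separated molecules. Each partner must be pulled into its saddle-point shape, and that bill comes in two parts. The electronic distortion energy of partner A at B3LYP-D3(BJ)/def2-SVP in the gas phase, 15.9 kcal/mol, is larger than that of partner B, 9.3 kcal/mol. What do the partners get back from their contact? The calculation has an electronic interaction energy of -14.5 kcal/mol between the two distorted partners at the transition state at B3LYP-D3(BJ)/def2-SVP in the gas phase. The 15.9 kcal/mol of electronic energy to distort partner A, the 9.3 kcal/mol of electronic energy to distort partner B and the electronic interaction energy of -14.5 kcal/mol between them add up to the barrier of 10.7 kcal/mol in electronic energy above the separated molecules at B3LYP-D3(BJ)/def2-SVP in the gas phase.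

Does a surrounding medium alter that count? Going from the gas phase to the SMD (solvation model based on density) continuum model of toluene at B3LYP-D3(BJ)/def2-SVP, in electronic energy, moves the barrier, counted from the separated molecules, by 0.2 kcal/mol: the two values count as about the same. A second medium puts the same question again. Going from the gas phase to the SMD (solvation model based on density) continuum model of acetonitrile at B3LYP-D3(BJ)/def2-SVP, in electronic energy, moves the barrier, counted from the separated molecules, by 0.3 kcal/mol: the two values count as about the same.

What lies at the end of the path? Between the two sides stands a -57.2 kcal/mol reaction energy at PBE0-D3(BJ)/def2-TZVP//B3LYP-D3(BJ)/def2-SVP in the gas phase, in electronic energy, between the separate, relaxed molecules of the two sides.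

One question remains: how much does the height of the pass depend on the method chosen? The barrier in electronic energy above the separated molecules in the gas phase, always with the saddle point and the minima on both sides as optimised at B3LYP-D3(BJ)/def2-SVP, comes to 10.7 kcal/mol at B3LYP-D3(BJ)/def2-SVP, 9.1 kcal/mol at B3LYP-D3(BJ)/6-31G(d), 13.0 kcal/mol at B3LYP-D3(BJ)/def2-TZVP, 16.3 kcal/mol at ωB97X-D/def2-TZVP and 11.8 kcal/mol at PBE0-D3(BJ)/def2-TZVP. The blind forecast of 13.5 kcal/mol for the barrier in electronic energy above the separated molecules at PBE0-D3(BJ)/def2-TZVP//B3LYP-D3(BJ)/def2-SVP in the gas phase lies 1.7 kcal/mol over the calculated value and counts as a hit.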